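`C[N:7]([C:6](c1ccc([N+](=O)[O-])cc1)=[O:8])[SiH:4](C)C`

A: Si4-O8 forms and Si4-N7 breaks in this reaction as drawn: `C[N:7]([C:6](c1ccc([N+](=O)[O-])cc1)=[O:8])[SiH:4](C)C>>C/[N:7]=[C:6](\c1ccc([N+](=O)[O-])cc1)[O:8][SiH:4](C)C`.

B: Where does Si4 sit on each side, and what does it carry?

A: On the left Si4 is bonded to N7, on the right to O8, and it carries one hydrogen and two methyl groups on both sides. N7 and O8 are both joined to C6, so Si4 moves between two neighbours of one carbon.

B: And the bonds at C6?

A: On the left C6-O8 is drawn double and N7-C6 single. On the right N7-C6 rises to a double bond and C6-O8 drops to a single bond. C6 keeps its bond to each of them.

B: Do the groups outside those four atoms change?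

A: As drawn, no: the methyl group on N7 and the ring on C6, with its nitro group para to C6, look alike on both sides.

B: What class of step is that, as drawn?

A: As drawn, from left to right, this step is a 1,3-shift of a silyl group from nitrogen to oxygen.

B: Then we need conventions for whatever numbers come. What do energies and bond orders mean here?

A: What follows is electronic energy at B3LYP-D3(BJ)/def2-SVP in the gas phase wherever nothing else is named, with each barrier counted from the minimum at the reactant end of the path. By bond order is meant the Wiberg bond order in the IAO basis, by charge the IAO charge. The path runs in one stage.

B: Where does the transition state lie on that path?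

A: The transition state lies at 41% of the stretch of the path in which the bonds change.

B: How far have Si4-O8 and Si4-N7 come in bond order there, taken as a pair?

A: The two forming and breaking bonds have made 48% of their change in bond order at the transition state, on average: by that measure (under 40% early, over 60% late) it is central; where it lies on the way, in per cent of the stretch, is another measure.

B: How high is the climb to that transition state?

A: The calculation gives a barrier of 15.1 kcal/mol in electronic energy above the minimum at the reactant end of the path at B3LYP-D3(BJ)/def2-SVP in the gas phase. Beside it stands a barrier of 13.6 kcal/mol in electronic energy above the minimum at the reactant end of the path at ωB97M-V/def2-TZVP//B3LYP-D3(BJ)/def2-SVP in the gas phase.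

B: What do Si4-O8 and Si4-N7 measure at that transition state?

A: 41% into the stretch of the path in which the bonds change, the electronic energy at B3LYP-D3(BJ)/def2-SVP in the gas phase stands at 15.1 kcal/mol above the minimum at the reactant end of the path; Si4-O8 is 2.00 Å long (bond order 0.40), Si4-N7 is 2.02 Å long (0.46).

B: And what do the same two bonds, Si4-O8 and Si4-N7, measure then, as the path goes on?

A: 76% into that stretch the energy stands at 9.8 kcal/mol; Si4-O8 is 1.79 Å long (bond order 0.63), Si4-N7 is 2.39 Å long (0.17). The point at 76% of that stretch is not the path's end: its energy stands 6.6 kcal/mol above the minimum at the product end of the path. The step comes with a 3.2 kcal/mol reaction energy in electronic energy between the minima at the two ends of the path at B3LYP-D3(BJ)/def2-SVP in the gas phase.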